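Step to keep straight: `COB(OC)[C@H:7]1[O:1][O:5][O:8][CH2:2]1>>[O:8]=[CH2:2].COB(OC)/[CH:7]=[O+:1]\[O-:5]`. On C7 sit one hydrogen and a boron atom carrying two methoxy groups, with the boron bonded directly to the ring carbon. Its neighbour C2 is a plain methylene with two hydrogens. The reactant is a five-membered ring: the three oxygens O1, O5 and O8 run as a chain, O1 attached to C7 and O8 attached to C2, and the bond between C7 and C2 closes the ring. The step drawn here, read from left to right, is a cycloreversion of a primary ozonide to a carbonyl oxide and a carbonyl compound. Two bonds break: C7-C2, the carbon-carbon bond of the ring, and O5-O8, one of the two oxygen-oxygen links of the chain. The ring comes apart into two molecules. One is formaldehyde, `[CH2:2]=[O:8]`, where O8-C2 rises to a double bond. The other is the carbonyl oxide `COB(/[CH:7]=[O+:1]\[O-:5])OC`, where C7-O1 rises to a double bond. In it, O1 bears a formal plus charge and the terminal oxygen O5 a formal minus charge.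

Both barriers are electronic energies in the gas phase, counted from the reactant at its lowest located minimum, on geometries from B3LYP-D3(BJ)/def2-SVP. At B3LYP-D3(BJ)/def2-SVP this step's barrier is 16.0 kcal/mol, at B3LYP-D3(BJ)/def2-TZVP 17.8 kcal/mol: a move by +1.8 kcal/mol. Among the 31 steps of its class computed alike the median move is +0.5 kcal/mol; between -0.2 kcal/mol and +1.3 kcal/mol lie eight of ten: this step lies over the upper end of that span. The class's median move is small, +0.5 kcal/mol, so it is the allowance that counts; take the barrier at B3LYP-D3(BJ)/def2-SVP of a next step computed alike and add the median of its class; the barrier at B3LYP-D3(BJ)/def2-TZVP should lie within 0.8 kcal/mol of that: of the steps counted, eight of ten or more bear that out. With nothing added this step's barriers at B3LYP-D3(BJ)/def2-SVP and at B3LYP-D3(BJ)/def2-TZVP lie 1.8 kcal/mol apart; with the median added the sum reads 16.5 kcal/mol and misses by 1.3 kcal/mol: outside the allowance. The 31 steps counted include this step.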